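`C[C:5](=[CH:4]N/[C:8](N)=[CH:9]\C)[CH3:6]`

Let us start with the bonds. Two bonds have to be made, C9-H6 and C8-C4, and one has to be given up, C6-H6. Here is the starting molecule with its labels: `C[C:5](=[CH:4]N/[C:8](N)=[CH:9]\C)[CH3:6]`. Find H6 on it. You see it on C6, a methyl carbon attached to C5, and C5 is double-bonded to C4. C4 carries a nitrogen, that nitrogen carries C8, and C8 is double-bonded to C9. Now look at where all this is going: `C[C:5]([CH:4]1N[C:8]1(N)[CH2:9]C)=[CH2:6]`. H6 has moved to C9. C4 and C8 are joined, and with the nitrogen between them they make a three-membered ring. The double bond now stands between C5 and C6, where the drawn structure of the reactant had a single bond; C5-C4 drops to a single bond, and C8-C9 drops to a single bond as well.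

Count the reacting atoms round: H6, C6, C5, C4, C8, C9. At the transition state they form a ring of six atoms.

What is open, then? Where on the path does the transition state lie? How high is it? Does the hydrogen move while the ring closes, or do these things happen one after the other?

Two conventions, each said once, and then you can walk the path with me. On energies: what follows is electronic energy at B3LYP-D3(BJ)/def2-SVP in the gas phase wherever nothing else is named, with each barrier counted from the minimum at the reactant end of the path. On the electronic bookkeeping: the charges are IAO charges and the bond orders are of Wiberg's kind, in the IAO basis.

Stand near the reactant end and look at three things: how H6 is held by C6, how distant it is from C9, and how distant C4 is from C8. In the calculation, 3% into the stretch of the path in which the bonds change, the electronic energy at B3LYP-D3(BJ)/def2-SVP in the gas phase stands at 51.7 kcal/mol above the minimum at the reactant end of the path; C9-H6 is 2.15 Å long (bond order 0.04), C8-C4 is 2.14 Å long (0.06), C6-H6 is 1.13 Å long (0.89).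

Where is the top? The computed path says that the transition state lies at 35% of the stretch of the path in which the bonds change. How high is it? The climb comes out as a barrier of 71.6 kcal/mol in electronic energy above the minimum at the reactant end of the path at B3LYP-D3(BJ)/def2-SVP in the gas phase. On the same geometry, a second level of theory yields a barrier of 74.2 kcal/mol in electronic energy above the minimum at the reactant end of the path at ωB97M-V/def2-TZVP//B3LYP-D3(BJ)/def2-SVP in the gas phase.

Now the question of sequence. Take the hydrogen's two bonds as a pair: along the path C6-H6 and C9-H6 change together. And the ring closure, set against the arrival of the hydrogen? Here along the path C8-C4 lags behind C9-H6.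

That tells you what to watch on the way to the product end. Keep your eye on the distance between C4 and C8 and on its bond order, and check where H6 now sits between its old carbon and its new one. Close to the end of the stretch, 97% into the stretch of the path in which the bonds change, the electronic energy at B3LYP-D3(BJ)/def2-SVP in the gas phase stands at 39.3 kcal/mol above the minimum at the reactant end of the path; C9-H6 is 1.10 Å long (bond order 0.92), C8-C4 is 1.66 Å long (0.80), C6-H6 is 2.25 Å long (0.02).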